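What does this ring lose, which bonds change between which atoms, and how high is the barrier of the step?

Start with the drawing, `COC(=O)[C:5]1=[C:1](C2CC2)[CH2:8][N:9]=[N:4][CH2:7]1>>COC(=O)[C:5]([C:1](C1CC1)=[CH2:8])=[CH2:7].[N:9]#[N:4]`, and with what sits on the reacting atoms: a methyl ester group on C5 and a cyclopropyl group on C1, the two ends of the ring's carbon-carbon double bond.

As drawn, from left to right, this step is a retro-Diels-Alder loss of dinitrogen from a 3,6-dihydropyridazine to a diene.

The reactant is a six-membered ring, and its atoms run C5, C1, C8, N9, N4, C7. C8 and C7 are methylene carbons, each with two hydrogens; C8 is bonded to C1, and C7 is bonded to C5. N9 and N4 carry no substituent and share a double bond. Two bonds break: C8-N9 and C7-N4. The ring opens at both of them, and the two nitrogens leave as a molecule of their own, in which N4-N9 rises to a triple bond. In the carbon fragment, C8-C1 rises to a double bond, C5-C7 rises to a double bond, and C1-C5 drops to a single bond.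

Nothing was optimised in a solvent model: the gas-phase geometries are kept, and the energy in such a model is computed on them as they are; barriers are heights above the reactant at its lowest located minimum; the level is B3LYP-D3(BJ)/def2-SVP throughout, and the kind of energy is electronic. From the gas phase to a conductor-like polarizable continuum model of toluene this step's barrier goes from 13.5 kcal/mol to 14.6 kcal/mol, and the shift is +1.1 kcal/mol. Among the steps counted for the class, 345 in all, the shift of the barrier has +1.0 kcal/mol as its median and +0.5 kcal/mol to +1.2 kcal/mol as the span of eight in ten; this step is one of the counted; it lies within that span. With a further step of the class in view, the estimate of the barrier in the conductor-like model of toluene is the value in the gas phase plus 1.0 kcal/mol; that estimate has a margin of 0.5 kcal/mol, the farthest that the span runs from its median; such a margin leaves the continuum model's own error aside. Carried out on this step, the rule gives 13.5 kcal/mol plus 1.0 kcal/mol, that is 14.5 kcal/mol; computed in the conductor-like model of toluene, the barrier is 14.6 kcal/mol, so that 0.1 kcal/mol lies between the two, inside the margin; with nothing added the gap would be 1.1 kcal/mol.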